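`O=[C:4]=[CH:2]Br.FC(F)[CH:9]=[O:5]>>O=[C:4]1[C@H:2](Br)[C@@H:9](C(F)F)[O:5]1`

`O=[C:4]=[CH:2]Br.Fc1cc(F)cc([CH:9]=[O:5])c1>>O=[C:4]1[C@@H:2](Br)[C@H:9](c2cc(F)cc(F)c2)[O:5]1`

One class holds both reactions shown: taken from left to right as drawn, either one is a [2+2] cycloaddition of a ketene with a carbonyl compound to a beta-lactone.

One group separates the two reactions: the difluoromethyl member carries a difluoromethyl group on C9, and the 3,5-difluorophenyl member carries a 3,5-difluorophenyl group there. The left-hand side of each holds two molecules. One is bromoketene, the same in both, with C2 bearing the bromine and double-bonded to C4, which is also double-bonded to its oxygen. The other is an aldehyde with C9 double-bonded to O5: difluoroacetaldehyde in the difluoromethyl member, 3,5-difluorobenzaldehyde in the 3,5-difluorophenyl member. The right-hand side of each holds one molecule, a beta-lactone, whose four-membered ring runs C2, C4, O5, C9. Two bonds form in both reactions, C2-C9 and C4-O5. C2-C4 drops to a single bond, and C9-O5 drops to a single bond. The changed group sits directly on C9 on both sides: on the aldehyde carbon on the left, on a ring carbon bonded to O5 and C2 on the right. In the difluoromethyl member, both fluorines stand on the carbon attached to C9. In the 3,5-difluorophenyl member, a benzene ring carbon is attached to C9, and the two fluorines stand meta to it.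

Lower means more negative or less positive, and a lower member is named only where the two differ by more than 1.0 kcal/mol; the same structures, those optimised at B3LYP-D3(BJ)/def2-SVP, are used at both levels; the four reaction energies are electronic energies, computed for the gas phase; both reaction energies are defined alike: the difference between the separate, relaxed molecules of the two sides, with the left-hand side subtracted.

At M06-2X/def2-TZVP the reaction energy of the difluoromethyl member is -39.1 kcal/mol and that of the 3,5-difluorophenyl member -32.0 kcal/mol: the difluoromethyl member is lower in reaction energy by 7.1 kcal/mol.

For the reaction energy at ωB97M-V/def2-TZVP the calculation returns -40.2 kcal/mol for the difluoromethyl member and -33.8 kcal/mol for the 3,5-difluorophenyl member; the difluoromethyl member's reaction energy is the lower of the two, by 6.4 kcal/mol.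

The 3,5-difluorophenyl member's reaction energy less the difluoromethyl member's equals the energy of an exchange on paper, in which the 3,5-difluorophenyl member's reaction runs forwards and the difluoromethyl member's backwards.

From M06-2X/def2-TZVP to ωB97M-V/def2-TZVP, -1.1 kcal/mol is the shift of the difluoromethyl member's reaction energy and -1.8 kcal/mol that of the 3,5-difluorophenyl member's; the difference between the two changes by 0.7 kcal/mol, from +7.1 kcal/mol to +6.4 kcal/mol.

The count for this class covers 461 pairs built from 357 reactions: a pair's difference changes by a median of 0.3 kcal/mol, against 1.6 kcal/mol for a reaction energy alone, both as sizes; in eight pairs out of ten the change is 0.5 kcal/mol or less; of 388 pairs with a lower member at M06-2X/def2-TZVP, that member is still the lower at ωB97M-V/def2-TZVP in 384, the other one in none, and the call is too close in 4; this pair is one of the pairs counted for the class.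

For a pair of the class that was not counted, carry the difference at M06-2X/def2-TZVP over unchanged; eight times out of ten the difference at ωB97M-V/def2-TZVP lies within 0.5 kcal/mol of that; the ranking is kept in 384 of 388 ranked pairs; single reaction energies are shifted at least twice as much, 1.6 kcal/mol against 0.3 kcal/mol in the median; the counts compare one setting with the other and give no verdict on either level.

This pair: a change of 0.7 kcal/mol in the difference, outside the 0.5 kcal/mol that covers eight pairs in ten; at M06-2X/def2-TZVP as at ωB97M-V/def2-TZVP, the lower reaction energy belongs to the difluoromethyl member.

How often such an estimate holds was counted on some computed cases of the class; for further cases it may hold less often.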